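How far have the two migrating hydrogens travelled when the path crosses its transition state? The step as drawn is `C[C:11]1=[CH:7][CH2:13][CH2:5][CH:6]=[C:4]1c1ccco1.[CH2:10]=[CH2:8]>>C[c:11]1[cH:7][cH:13][cH:5][cH:6][c:4]1-c1ccco1.[CH3:10][CH3:8]`. As drawn, from left to right, this step is a transfer of two hydrogens from a dihydroarene to an alkene, drawn as one step. Partner A is `C[C:11]1=[CH:7][CH2:13][CH2:5][CH:6]=[C:4]1c1ccco1`, which bears C13, C4, C5, C6, C7, C11, H5 and H13, and partner B is `[CH2:10]=[CH2:8]`, which bears C8 and C10. Partner A is a six-membered ring. Its neighbouring saturated carbons C13 and C5 each carry one hydrogen that departs, H13 on C13 and H5 on C5. The methyl group stands on C11 and the furan ring on C4, and C11 and C4 are bonded to each other. Two bonds break, H13-C13 and C5-H5, and two form, H13-C10 and H5-C8, while C10-C8 drops to a single bond. On the product side the ring is a benzene ring that carries both groups. Do the two hydrogens move as a pair, and how long are the four bonds at the saddle point?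

The optimised saddle point has lengths of 1.48 Å for H13-C10 and 1.46 Å for H5-C8 and 1.29 Å for H13-C13 and 1.31 Å for C5-H5 at the transition state. The two bonds to the ring start from an H13-C13 distance of 1.11 Å at the reactant end of the path and a C5-H5 distance of 1.10 Å. How far has each bond come? The charges are IAO charges and the bond orders are of Wiberg's kind, in the IAO basis, at B3LYP-D3(BJ)/def2-SVP. The four forming and breaking bonds have made 40% of their change in bond order on average at the transition state. The path has a single stage, and the transition state is central. For the two hydrogens, along the path C5-H5 and H13-C13 change together, and along the path H5-C8 and H13-C10 change together. For the carbon frameworks, the saddle point carries C13-C5 with a bond order of 1.13 at the transition state and C10-C8 with a bond order of 1.44.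

Which partner gives electrons? Partner A has given up 0.10 e of charge at the transition state, and partner B has taken up 0.10 e of charge at the transition state. Energies come next, and energies are given in electronic energy at PBE0-D3(BJ)/def2-TZVP//B3LYP-D3(BJ)/def2-SVP in the gas phase and a barrier is counted from the complex of the two partners, unless something else is named. What does bending each partner into shape cost? The electronic distortion energy of partner B at B3LYP-D3(BJ)/def2-SVP in the gas phase, 10.3 kcal/mol, is smaller than that of partner A, 32.2 kcal/mol. Against this stands an electronic interaction energy of -18.8 kcal/mol between the two distorted partners at the transition state at B3LYP-D3(BJ)/def2-SVP in the gas phase. How high is the barrier? The calculation gives a barrier of 26.8 kcal/mol in electronic energy above the complex of the two partners at PBE0-D3(BJ)/def2-TZVP//B3LYP-D3(BJ)/def2-SVP in the gas phase. Where does the step end? It ends with a -42.2 kcal/mol reaction energy in electronic energy between the minima at the two ends of the path at PBE0-D3(BJ)/def2-TZVP//B3LYP-D3(BJ)/def2-SVP in the gas phase. PBE0-D3(BJ)/def2-TZVP puts this step's barrier too low: on the same geometries ωB97M-V/def2-TZVP gives 38.4 kcal/mol.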